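I begin with what the forecaster could see: the structures, the bonds that change, the level, the medium and what was asked. It could see no number from the calculation. I look at the same drawing.

`C1(O)C(O[C@H]([C@H:8]([CH2:9]OC(=O)c2ccccc2)[O:1][C:7](=[O:5])C)C=1O)=O>>C[C:7]([OH:5])=[O:1].O(/[CH:9]=[CH:8]\[C@H]1OC(C(O)=C1O)=O)C(=O)c1ccccc1`

The drawing shows a loss of acetic acid from an acetate.

I read the labels. O1 joins C7 to C8. C7 also carries O5 and a methyl group. C8 carries the lactone ring and is bonded to C9. C9 carries H9 and the benzoyloxy group. I commit to the bond changes. O5-H9 forms. O1-C8 breaks. C9-H9 breaks. C7-O5 drops to a single bond. C7-O1 rises to a double bond. C8-C9 rises to a double bond.

Now I retell the forecast. The forecaster expected cleavage of O1-C8 to run ahead of the proton transfer. It reasoned that C8 should carry some cationic character. It thought that a secondary C8 should lower the barrier. The forecaster argued that the lactone ring on C8 should disfavour positive charge there. It judged that this loss should outweigh the secondary-centre benefit. It assumed that a purely electronic barrier would lack the zero-point reduction. It thought that contacts in the reactant might be lost at the tight transition state.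

The forecaster then turned to the lengths. It expected O1-C8 to be strongly stretched at the transition state. It reasoned that electron withdrawal should keep that bond from becoming extremely long. The forecaster argued that the benzoyloxy group should make H9 more acidic. It reasoned that the acidified H9 should lie close to the basic O5.

I turn to the calculation.

The origin of both energies and geometries is the neural network potential OrbMol v2. The potential imitates ωB97M-V in def2-TZVPD. A small network taught on similar steps at the potential's target DFT level corrected each electronic energy. Barriers count from the minimum on the reactant side, as gas-phase electronic energy.

I ask how high the step is. This step has a barrier that comes to 54.8 kcal/mol. The blind guess of 50.0 kcal/mol for the barrier proved 4.8 kcal/mol too low. Next comes an 8.5 kcal/mol reaction energy, from the first minimum to the last, where the products remain together as one complex. A single initial conformer lies behind the barrier.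

Now I go to the bonds. GFN2-xTB yielded the Wiberg bond orders. I take the carbon-oxygen bonds around C7 and the C8-C9 bond. The transition state has a bond order of 1.42 for C7-O5 in the transition state, a bond order of 1.44 for C7-O1 and a bond order of 1.36 for C8-C9.

I take C9-H9 next. The reactant has C9-H9 of length 1.09 Å at the path's start. The transition state has C9-H9 at 1.34 Å in the transition structure and a bond order of 0.42 for C9-H9.

I move to O1-C8. The reactant has an O1-C8 separation of 1.43 Å at the reactant end. The transition state has a bond order of 0.37 for O1-C8 in the transition structure and an O1-C8 distance of 1.95 Å at the transition state. The guess of 2.15 Å for O1-C8 turned out 0.20 Å too long.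

That leaves O5-H9. The product has O5-H9 measuring 0.98 Å at the end of the path. The transition state has a bond order of 0.40 for O5-H9 at the saddle and an O5-H9 distance of 1.27 Å at the saddle point. The guess of 1.22 Å for O5-H9 turned out 0.05 Å too short. The electronic energies hold no zero-point energy, and a hydrogen moves in this step. The drawing leaves out a hydrogen bond from the former H9 to an ester oxygen, present at the end.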